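Student: How high is the barrier when the diazo compound `[N-:6]=[N+:8]=[CH:9]c1ccccc1` meets the alkyne `COC(=O)[C:7]#[C:5]C(F)(F)F`, and what does the transition state look like?

Tutor: Let us begin where somebody with only the drawings began. The forecaster thought at once of a ring closure in one step, with donation from the diazo compound into the alkyne. It reasoned that the phenyl group on C9 should make that carbon the nucleophilic end. The forecaster argued that the ester group and the trifluoromethyl group would leave the alkyne short of electrons. It reasoned that the ester group on C7 would polarise the triple bond toward C5, so that the carbon-carbon contact should be the stronger one. The forecaster concluded that C9-C5 would be the shorter of the two new contacts and that N6-C7 would be the longer. The forecaster also expected a strongly exothermic reaction, since two pi bonds would be traded for two sigma bonds. From that it inferred that the transition state should be early. With both molecules thought to be activated, the barrier was expected to be low for a cycloaddition.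

Before any number, the names and the drawn changes. To fix the names, partner A is `[N-:6]=[N+:8]=[CH:9]c1ccccc1`, which bears N6, N8 and C9, and partner B is `COC(=O)[C:7]#[C:5]C(F)(F)F`, which bears C5 and C7. In the drawn structures C9-C5 forms and N6-C7 forms, and the product is a ring of five atoms. The triple bond C5-C7 drops to a double bond, and the double bond N8-C9 drops to a single bond.

Now to the geometry of the saddle point. The optimised structure has C9-C5 at 2.18 Å at the transition state. The forecast of 2.25 Å for C9-C5 was 0.07 Å too long, which counts as a hit. The other contact runs from the terminal nitrogen to the carbon that bears the ester group, and here the calculation finds N6-C7 at 2.43 Å. On this distance, the forecast of 2.75 Å for N6-C7 was 0.32 Å too long. For scale, the finished ring shows C9-C5 at 1.50 Å at the product end of the path and N6-C7 at 1.44 Å.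

Next comes the question of height, and for that a convention is needed: what follows is electronic energy at ωB97X-D/def2-TZVP on geometries from B3LYP-D3(BJ)/def2-SVP in the gas phase wherever nothing else is named, with each barrier counted from the separated molecules. The geometry level itself yields a barrier in electronic energy above the separated molecules at B3LYP-D3(BJ)/def2-SVP in the gas phase that comes to 1.7 kcal/mol. The refined energy on the same geometry is a barrier in electronic energy above the separated molecules at ωB97X-D/def2-TZVP//B3LYP-D3(BJ)/def2-SVP in the gas phase that comes to 8.2 kcal/mol. The blind forecast of 10.0 kcal/mol for the barrier in electronic energy above the separated molecules at ωB97X-D/def2-TZVP//B3LYP-D3(BJ)/def2-SVP in the gas phase was 1.8 kcal/mol too high, which counts as a hit. On the far side of the saddle point lies a reaction energy in electronic energy between the separate, relaxed molecules of the two sides at ωB97X-D/def2-TZVP//B3LYP-D3(BJ)/def2-SVP in the gas phase that comes to -54.7 kcal/mol.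

What remains is how far the bonds have come at the top. A word on terms: by bond order is meant the Wiberg bond order in the IAO basis, by charge the IAO charge, at B3LYP-D3(BJ)/def2-SVP. In these terms C9-C5 has covered 31% of the way to its product bond order at the transition state, and N6-C7 has covered 18% of the way to its product bond order. In the computed bond orders on average the two forming bonds stand at 25% of their change in bond order. As to where the saddle point lies on the path, the blind forecast that the transition state would be early holds: the transition state is early.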